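The structures come first: `CC(=O)/[CH:8]=[N+:5](/C)[O-:6].O=C1OC[CH:2]=[CH:4]1>>CC(=O)[C@@H:8]1[N:5](C)[O:6][C@@H:2]2COC(=O)[C@H:4]12`. On the left, C8 carries an acetyl group and one hydrogen and is double-bonded to N5. N5 carries a methyl group and O6, with a formal positive charge on N5 and a formal negative charge on O6. In the second molecule, a ring of five atoms, C4 stands next to the ring's carbonyl carbon, and C2 stands next to the ring's methylene group, whose other bond runs to the ring oxygen.

The step drawn here, read from left to right, is a 1,3-dipolar cycloaddition of a nitrone to an alkene.

Which bonds change as drawn? C8-C4 forms and O6-C2 forms. C8-N5 drops to a single bond, and C4-C2 drops to a single bond. A new ring of five atoms closes through C8, N5, O6, C2 and C4.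

Where do the structures come from? The saddle point and the minima on both sides were optimised at B3LYP-D3(BJ)/def2-SVP, and the saddle point is exo, with the reacting atoms in a ring of five atoms. Every other level here is a single point on those structures.

How high is the barrier at the geometry's own level? Unless something else is named, an energy here is an electronic energy at B3LYP-D3(BJ)/def2-SVP in the gas phase and a barrier is counted from the separated molecules. The calculation gives a barrier of 7.4 kcal/mol at B3LYP-D3(BJ)/def2-SVP in the gas phase, in electronic energy, above the separated molecules.

What do the other levels give for the barrier? The list opens with a barrier of 17.5 kcal/mol at B3LYP/6-31G(d)//B3LYP-D3(BJ)/def2-SVP in the gas phase, in electronic energy, above the separated molecules. Next comes a barrier of 17.2 kcal/mol at B3LYP/def2-SVP//B3LYP-D3(BJ)/def2-SVP in the gas phase, in electronic energy, above the separated molecules. A change of name brings a barrier of 13.0 kcal/mol at M06-2X/def2-TZVP//B3LYP-D3(BJ)/def2-SVP in the gas phase, in electronic energy, above the separated molecules. The last name appears with two basis sets, and the first of these yields a barrier of 9.2 kcal/mol at ωB97X-D/def2-SVP//B3LYP-D3(BJ)/def2-SVP in the gas phase, in electronic energy, above the separated molecules. The second yields a barrier of 15.5 kcal/mol at ωB97X-D/def2-TZVP//B3LYP-D3(BJ)/def2-SVP in the gas phase, in electronic energy, above the separated molecules.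

What lies between the two ends of the step? The geometry's own level places the two sides at a reaction energy of -25.5 kcal/mol at B3LYP-D3(BJ)/def2-SVP in the gas phase, in electronic energy, between the separate, relaxed molecules of the two sides. In the order used for the barriers, the first entry is a reaction energy of -17.6 kcal/mol at B3LYP/6-31G(d)//B3LYP-D3(BJ)/def2-SVP in the gas phase, in electronic energy, between the separate, relaxed molecules of the two sides. The second entry is a reaction energy of -17.2 kcal/mol at B3LYP/def2-SVP//B3LYP-D3(BJ)/def2-SVP in the gas phase, in electronic energy, between the separate, relaxed molecules of the two sides. The third is a reaction energy of -27.9 kcal/mol at M06-2X/def2-TZVP//B3LYP-D3(BJ)/def2-SVP in the gas phase, in electronic energy, between the separate, relaxed molecules of the two sides. The fourth is a reaction energy of -32.9 kcal/mol at ωB97X-D/def2-SVP//B3LYP-D3(BJ)/def2-SVP in the gas phase, in electronic energy, between the separate, relaxed molecules of the two sides. The list closes with a reaction energy of -25.3 kcal/mol at ωB97X-D/def2-TZVP//B3LYP-D3(BJ)/def2-SVP in the gas phase, in electronic energy, between the separate, relaxed molecules of the two sides.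

How far does each barrier stand from the geometry's own number? Take the levels in the same order. From B3LYP-D3(BJ)/def2-SVP to B3LYP/6-31G(d)//B3LYP-D3(BJ)/def2-SVP the barrier, counted from the separated molecules, rises by 10.1 kcal/mol; both barriers are in electronic energy in the gas phase. The dispersion term has its own entry here: at B3LYP-D3(BJ)/def2-SVP, in electronic energy, the D3(BJ) dispersion term lowers the barrier, counted from the separated molecules, by 9.8 kcal/mol. Then, for the next name, from B3LYP-D3(BJ)/def2-SVP to M06-2X/def2-TZVP//B3LYP-D3(BJ)/def2-SVP the barrier, counted from the separated molecules, rises by 5.6 kcal/mol; both barriers are in electronic energy in the gas phase. For the smaller basis set of the last name, from B3LYP-D3(BJ)/def2-SVP to ωB97X-D/def2-SVP//B3LYP-D3(BJ)/def2-SVP the barrier, counted from the separated molecules, rises by 1.8 kcal/mol; both barriers are in electronic energy in the gas phase. The final entry is this: from B3LYP-D3(BJ)/def2-SVP to ωB97X-D/def2-TZVP//B3LYP-D3(BJ)/def2-SVP the barrier, counted from the separated molecules, rises by 8.1 kcal/mol; both barriers are in electronic energy in the gas phase.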